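One bond has to be made and one has to be broken in `C[C:5]#[C:3][C@@H:8](c1c(F)c(F)c(F)c(F)c1F)[O:6][S:9]C>>C[C:5](=[C:3]=[CH:8]c1c(F)c(F)c(F)c(F)c1F)[S@:9](C)=[O:6]`: C5-S9 forms and C8-O6 breaks. As drawn, from left to right, this step is a [2,3]-sigmatropic rearrangement of a propargylic sulfenate to an allenyl sulfoxide.

What stands at the reacting atoms of the reactant? C8 bears one hydrogen, the pentafluorophenyl ring and O6, and it is joined to C3. C3 and C5 are the two carbons of the alkyne, and C5 carries a methyl group. O6 links C8 to S9, and S9 carries a methyl group of its own. The drawing gives C8 a defined configuration.

How are the two atoms of the new bond related in the reactant? C5 and S9 stand at the two ends of one chain, which runs S9, O6, C8, C3, C5, with three atoms between them.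

What do the reacting atoms form at the saddle point? There C5, C3, C8, O6 and S9 form a ring of five atoms.

Which other bonds of that chain differ between the two drawings? C5-C3 drops to a double bond, C3-C8 rises to a double bond, and O6-S9 rises to a double bond.

What is new in the product? C5, C3 and C8 make up an allene. C5 bears the methyl group and S9, and C8 bears hydrogen and the pentafluorophenyl ring. S9 bears C5, its methyl group and O6, and the drawing gives it a defined configuration.

Barriers from the reactant at its lowest located minimum, in electronic energy, in the gas phase, on geometries optimised at B3LYP-D3(BJ)/def2-SVP. At B3LYP-D3(BJ)/def2-SVP this step's barrier is 15.3 kcal/mol, at B3LYP-D3(BJ)/def2-TZVP 10.8 kcal/mol: a move by -4.5 kcal/mol. In its class, 138 steps computed alike, the same change comes to -5.2 kcal/mol in the median and to between -6.1 kcal/mol and -4.3 kcal/mol in eight of ten: this step lies inside that span. What carries over to a next step computed alike is the barrier at B3LYP-D3(BJ)/def2-SVP plus the class's median, with an allowance of 0.9 kcal/mol, as an estimate of the barrier at B3LYP-D3(BJ)/def2-TZVP: no fewer than eight of ten counted steps lay within the allowance. With nothing added this step's barriers at B3LYP-D3(BJ)/def2-SVP and at B3LYP-D3(BJ)/def2-TZVP lie 4.5 kcal/mol apart; the sum comes to 10.1 kcal/mol with the median, 0.7 kcal/mol away: within the allowance. The 138 steps counted include this step. This step's barrier is better taken from ωB97M-V/def2-TZVP, which on the same geometries gives 21.3 kcal/mol.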